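Which bonds have to be made and broken in `Cl[C:8]([CH:9]=[CH2:4])=[CH2:1].O=C1C=CC(=O)[CH:7]=[C:2]1F>>O=C1C=CC(=O)[C@H:7]2[CH2:4][CH:9]=[C:8](Cl)[CH2:1][C@@:2]12F`, beginning with C4-C7 and C1-C2? As drawn, from left to right, this step is a Diels-Alder reaction. On the product side, C4-C7 is a new bond between a methylene end of the diene and the ring carbon C7, and C1-C2 is a new bond between the other methylene end and the ring carbon C2. The left side holds two molecules. One is the diene, a butadiene with C1 and C4 as its methylene ends, a chlorine on C8 and a hydrogen on C9. The other is a para-benzoquinone, a six-membered ring with two carbonyl groups, a fluorine on C2 and a hydrogen on C7; C7 and C2 each stand next to a carbonyl carbon. No pair of atoms comes apart. What is lost is double-bond character: C4-C9, C8-C1 and C7-C2 each drop to a single bond, and C9-C8 rises to a double bond. The right side holds one molecule with two fused six-membered rings, the new ring sharing the edge between C7 and C2 with the quinone ring. C7 and C2 are drawn as stereocentres, and C2 bears the fluorine at the ring fusion.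

The comparison is of electronic energies in the gas phase; each reaction energy is taken between the separate, relaxed molecules of the two sides; the geometries come from B3LYP-D3(BJ)/def2-SVP and stay the same at both levels. The reaction energy of this step is -44.4 kcal/mol at B3LYP-D3(BJ)/def2-SVP, -36.4 kcal/mol at B3LYP-D3(BJ)/def2-TZVP: the reaction energy shifts by +8.0 kcal/mol. Among the 4,069 steps counted for this class, the same change of level shifts the reaction energy by +7.6 kcal/mol in the median, by +5.0 kcal/mol to +8.9 kcal/mol in eight of ten; this step, one of those counted, lies inside that span. As to a further step of the class, add 7.6 kcal/mol to the value at B3LYP-D3(BJ)/def2-SVP, and the result estimates its reaction energy at B3LYP-D3(BJ)/def2-TZVP, allowing 2.6 kcal/mol (how far the span above reaches from its median); the margin is on the shift between the two levels alone, not on how accurate either level is. For this step the rule yields -44.4 kcal/mol plus 7.6 kcal/mol, that is -36.8 kcal/mol, against -36.4 kcal/mol at B3LYP-D3(BJ)/def2-TZVP; 0.4 kcal/mol apart, inside the margin. With the geometries unchanged, a better level, ωB97M-V/def2-TZVP, gives this step a reaction energy of -46.7 kcal/mol.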